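How high is the barrier for `C=C[CH:6]([OH:1])[CH2:5]N[CH:4]=[CH2:9]>>C=C[CH:6]=[O:1].N1[CH:4]([CH3:9])[CH2:5]1`, and what does its transition state look like?

The forecaster pictured one cyclic transfer on seeing these structures: H1 would leave O1 for C9, C4 would attack C5, and C5-C6 would break to leave C6 and O1 as a carbonyl.

Let us check that picture against the reactant as drawn. C6 carries the hydroxyl group of O1 and H1, along with a vinyl group, and it is bonded to C5. C5 stands on the nitrogen, and the nitrogen carries a second vinyl group made up of C4 and C9. Across the arrow, C9-H1 and C4-C5 form, and H1-O1 and C5-C6 break. C6-O1 rises to a double bond and C4-C9 drops to a single bond. The new C4-C5 bond closes a three-membered ring with the nitrogen, which gives `CC1CN1`, and the other fragment is `C=CC=O`.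

Now follow the forecaster's costs, one at a time. The forecaster reasoned that closing a three-membered ring on nitrogen would cost a large amount of energy. It reasoned that breaking a carbon-carbon single bond would be expensive as well. It expected the vinyl group on C6 to help only a little. The forecaster expected these costs to outweigh that help in the barrier.

The same thinking reached the shape of the transition state. It reasoned that the three-membered ring and the lost enamine conjugation would outweigh the gain of the carbonyl, and that the change would be endothermic. From an endothermic change it concluded that the transition state should lie late. It expected C5-C6 to be stretched well past a normal single bond. It expected H1 to be largely transferred to C9, with H1-O1 clearly longer than a bond.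

Now we can turn to the calculation, and one convention comes with it: what follows is electronic energy at ωB97M-V/def2-TZVP on geometries from B3LYP-D3(BJ)/def2-SVP in the gas phase wherever nothing else is named, with each barrier counted from the minimum at the reactant end of the path. For the overall balance the calculation gives a reaction energy in electronic energy between the minima at the two ends of the path at ωB97M-V/def2-TZVP//B3LYP-D3(BJ)/def2-SVP in the gas phase that comes to 19.6 kcal/mol. The step itself carries a barrier of 81.2 kcal/mol in electronic energy above the minimum at the reactant end of the path at ωB97M-V/def2-TZVP//B3LYP-D3(BJ)/def2-SVP in the gas phase. The blind forecast of 58.0 kcal/mol for the barrier in electronic energy above the minimum at the reactant end of the path at ωB97M-V/def2-TZVP//B3LYP-D3(BJ)/def2-SVP in the gas phase came out 23.2 kcal/mol too low.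

Next, look at the saddle point itself. The optimised structure has a single imaginary frequency of 1328i cm-1. Of the stretching of the four forming and breaking bonds in the imaginary mode, H1-O1 makes up 51%, and of the stretching of the four forming and breaking bonds in the imaginary mode, C9-H1 makes up 47%. The two carbon-carbon partners of the ring appear in that mode as well: of the stretching of the four forming and breaking bonds in the imaginary mode, C4-C5 makes up 1%, and of the stretching of the four forming and breaking bonds in the imaginary mode, C5-C6 makes up 1%.

Take the lengths bond by bond, beginning where H1 sits. The reactant has an H1-O1 distance of 0.97 Å at the reactant end of the path. Next comes an H1-O1 distance of 1.27 Å at the transition state. The forecast of 1.25 Å for H1-O1 came out 0.02 Å too short, which counts as a hit.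

The chain bond that breaks is the next one to read. The reactant has a C5-C6 distance of 1.54 Å at the reactant end of the path. Across the saddle point we meet a C5-C6 distance of 2.10 Å at the transition state. The forecast of 2.15 Å for C5-C6 came out 0.05 Å too long, which counts as a hit.

On the receiving side, the two forming bonds show a C9-H1 distance of 1.32 Å and a C4-C5 distance of 1.94 Å. Their finished values are a C9-H1 distance of 1.10 Å at the product end of the path and a C4-C5 distance of 1.49 Å.

That leaves the question of how far each bond has come, and here one definition helps: by bond order is meant the Wiberg bond order in the IAO basis, by charge the IAO charge, at B3LYP-D3(BJ)/def2-SVP. The two breaking bonds show an H1-O1 bond order of 0.39 at the transition state and a C5-C6 bond order of 0.47. The two forming bonds show a C9-H1 bond order of 0.48 and a C4-C5 bond order of 0.41. The carbonyl bond and the vinyl bond stand at a C6-O1 bond order of 1.35 and a C4-C9 bond order of 1.35. Put on a common scale, H1-O1 stands at 54% of its change in bond order, and C5-C6 stands at 51% of its change in bond order. On the forming side, C9-H1 stands at 50% of its change in bond order, and C4-C5 stands at 42% of its change in bond order. On average the four forming and breaking bonds stand at 49% of their change in bond order, with a synchronicity of 0.95 at the transition state. Along the path the bonds change in one stage. The blind forecast that the transition state would be late does not hold: this is a central transition state.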